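`COC[N:2]=[N+:1]=[N-:7].FC(F)(F)C[C:5]#[CH:6]>>COC[n:2]1[n:1][n:7][cH:6][c:5]1CC(F)(F)F`

`C=C[N:2]=[N+:1]=[N-:7].FC(F)(F)C[C:5]#[CH:6]>>C=C[n:2]1[n:1][n:7][cH:6][c:5]1CC(F)(F)F`

Read from left to right, both reactions drawn here are of one class: each is a 1,3-dipolar cycloaddition of an azide to an alkyne.

Both reactions use one and the same alkyne, a four-carbon chain with a terminal triple bond between C5 and C6. C6 carries a hydrogen. C5 carries a methylene group, and that methylene carries a trifluoromethyl group. The other partner in each case is an organic azide, a chain of three nitrogens: N2 carries the substituent, N1 is the central nitrogen with the formal plus charge, and N7 is the end nitrogen with the formal minus charge. The bond work is the same in both reactions. Two bonds form, N2-C5 and N7-C6, and no bond breaks outright. The one group that changes stands directly on N2, an atom that takes on a new bond. In the methoxymethyl member, N2 carries a methylene group bonded to an oxygen, and that oxygen carries a methyl group. In the vinyl member, N2 carries a two-carbon unit with a carbon-carbon double bond, attached through one of its alkene carbons. Each product is a triazole with a five-membered ring of three nitrogens and two carbons. The ring runs N2, N1, N7, C6, C5 and back to N2. The changed group stays on N2, right beside C5 with its trifluoroethyl side chain, and C6 keeps its hydrogen.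

Every barrier below is an electronic energy in the gas phase; at 1.0 kcal/mol or less a gap counts as too close to call; either member's barrier starts from the separated molecules; one set of geometries, from B3LYP-D3(BJ)/def2-SVP, serves both levels.

For the methoxymethyl member the barrier at M06-2X/def2-TZVP is 21.4 kcal/mol, for the vinyl member it is 22.7 kcal/mol; the methoxymethyl member's is the lower by 1.3 kcal/mol.

At ωB97M-V/def2-TZVP one finds a barrier of 18.9 kcal/mol for the methoxymethyl member and of 20.2 kcal/mol for the vinyl member; the gap is 1.3 kcal/mol, and the lower barrier is the methoxymethyl member's.

Set against M06-2X/def2-TZVP, ωB97M-V/def2-TZVP moves the methoxymethyl member's barrier by -2.5 kcal/mol and the vinyl member's by -2.5 kcal/mol: taken as the vinyl member's barrier less the methoxymethyl member's, the gap is +1.3 kcal/mol before the change and after, no move to the tenth.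

Over 420 counted pairs, made of 327 reactions of this class, the sizes of the moves have these medians: 2.6 kcal/mol for a barrier, 0.1 kcal/mol for a gap; for eight of ten gaps the move is 0.3 kcal/mol or less; where the gap is called at M06-2X/def2-TZVP, in 229 pairs, the order holds at ωB97M-V/def2-TZVP in 217, turns in none and is too close to call in 12; this pair is among those counted.

As for a further pair of this class, take the gap at M06-2X/def2-TZVP as the estimate of the gap at ωB97M-V/def2-TZVP, usually to within 0.3 kcal/mol; a barrier by itself moves by 2.6 kcal/mol in the median, at least twice as far as a gap (0.1 kcal/mol); these numbers are on the change of level alone, not on how true either level is.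

With 0.0 kcal/mol, the move of this pair's gap lies within the 0.3 kcal/mol that eight of ten keep; the methoxymethyl member has the lower barrier at M06-2X/def2-TZVP and at ωB97M-V/def2-TZVP alike: the order holds.

How often such an estimate holds was counted on some computed cases of the class; for further cases it may hold less often.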